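The ring compound `O=C1CC[N+:7](=[CH2:4])[N-:2]1` carries a methylene group, C4, doubly bonded to the formally positive ring nitrogen N7. N7 is also joined to N2, the formally negative nitrogen, and N2 stands next to the ring carbonyl group. The five-membered ring therefore offers two reacting ends, C4 and N2, with N7 between them. The alkyne `Fc1ccccc1[C:1]#[CH:8]` has a terminal carbon C8 that bears hydrogen and an internal carbon C1 that bears the ortho-fluorophenyl ring.

Each reacting end of the ring compound must bond to one alkyne carbon, and this can happen in two ways. The substituted carbon at nitrogen path is drawn as `O=C1CC[N+:7](=[CH2:4])[N-:2]1.Fc1ccccc1[C:1]#[CH:8]>>O=C1CC[N:7]2[CH2:4][CH:8]=[C:1](c3ccccc3F)[N:2]12`: C4-C8 and N2-C1 form, and C1 with its aryl ring ends up bonded to N2. The substituted carbon at carbon path is drawn as `O=C1CC[N+:7](=[CH2:4])[N-:2]1.Fc1ccccc1[C:1]#[CH:8]>>O=C1CC[N:7]2[CH2:4][C:1](c3ccccc3F)=[CH:8][N:2]12`: C4-C1 and N2-C8 form, and C1 ends up bonded to the methylene carbon C4. On both paths C4-N7 drops to a single bond. The triple bond between C1 and C8 is left as a double bond. Each product holds two fused five-membered rings.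

From the structures the forecaster reasoned that N2 would be the nucleophilic end and that C4 would be the electrophilic end. It reasoned that the aryl group would polarize the triple bond, and it expected the accepting orbital to be largest at C8. It thought that C1 would be the carbon able to carry developing positive character through the ring. The forecaster expected that N2 would bond to C8 and that C4 would bond to C1. The forecaster argued that the other pairing would work against the orbital matching. The forecaster expected that the substituted carbon at carbon path would have the lower barrier. The forecaster judged that the polarization of the alkyne would be moderate, and it expected a gap between the barriers that would be not large but clear.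

Energies are given in electronic energy at ωB97M-V/def2-TZVP//B3LYP-D3(BJ)/def2-SVP in the gas phase and a barrier is counted from the separated molecules, unless something else is named. The blind forecast that the substituted carbon at carbon path would have the lower barrier does not hold: the barrier in electronic energy above the separated molecules at ωB97M-V/def2-TZVP//B3LYP-D3(BJ)/def2-SVP in the gas phase on the substituted carbon at carbon path, 8.2 kcal/mol, is higher than that on the substituted carbon at nitrogen path, 7.0 kcal/mol. On the size of the gap, the blind forecast of 2.5 kcal/mol for the gap by which the substituted carbon at carbon path would lie below the other, both barriers taken in electronic energy above the separated molecules at ωB97M-V/def2-TZVP//B3LYP-D3(BJ)/def2-SVP in the gas phase, came out 3.7 kcal/mol too large.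

The next question is what the two saddle points look like. Bond orders are Wiberg bond orders in the IAO basis, at B3LYP-D3(BJ)/def2-SVP. The optimised structure on the substituted carbon at nitrogen path has lengths of 2.10 Å for C4-C8 and 2.59 Å for N2-C1 at the transition state of the substituted carbon at nitrogen path. In that structure, at the transition state of the substituted carbon at nitrogen path, N2-C1 is less advanced than C4-C8. The optimised structure on the substituted carbon at carbon path has lengths of 2.27 Å for C4-C1 and 2.12 Å for N2-C8 at the transition state of the substituted carbon at carbon path. Here, C4-C1 and N2-C8 are about equally far along at the transition state of the substituted carbon at carbon path.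

With both structures in view, the two barriers can be set against each other: the barrier in electronic energy above the separated molecules at ωB97M-V/def2-TZVP//B3LYP-D3(BJ)/def2-SVP in the gas phase of the substituted carbon at carbon path lies 1.2 kcal/mol above that of the substituted carbon at nitrogen path. The substituted carbon at nitrogen path is favoured over the substituted carbon at carbon path, of the paths computed.

How far have the forming bonds come on each path? The mean share of their change in bond order that the two forming bonds have made at the transition state of the substituted carbon at nitrogen path, 26%, and that at the transition state of the substituted carbon at carbon path, 30%, are about the same. The transition state is early in both paths. And how evenly do the two forming bonds share that progress? The synchronicity at the transition state of the substituted carbon at carbon path, 0.99, is larger than that at the transition state of the substituted carbon at nitrogen path, 0.54.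

Turning from the saddle points to the products of the two paths, the reaction energy in electronic energy between the separate, relaxed molecules of the two sides at ωB97M-V/def2-TZVP//B3LYP-D3(BJ)/def2-SVP in the gas phase on the substituted carbon at carbon path, -60.6 kcal/mol, is lower than that on the substituted carbon at nitrogen path, -58.3 kcal/mol. One further comparison concerns the barriers themselves: the barrier in electronic energy above the separated molecules at B3LYP-D3(BJ)/def2-SVP in the gas phase on the substituted carbon at nitrogen path, 0.2 kcal/mol, is lower than that on the substituted carbon at carbon path, 3.9 kcal/mol.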